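Looking at `COC(=O)[C@@:5]12C[C@@H](C(F)(F)F)[C@@H:8]([CH:6]=[CH:1]1)[O:2][C:3]2=O>>COC(=O)[C:5]1=[CH:1][CH:6]=[CH:8][C@H](C(F)(F)F)C1.O=[C:3]=[O:2]`, the forecaster thought of two bonds breaking at once and of a stable small molecule leaving.

As drawn, from left to right, this step is a retro-Diels-Alder loss of carbon dioxide from the bicyclic adduct of a 2-pyrone and an alkene.

The drawing shows a six-membered carbon ring in which C1 and C6 share a double bond. A bridge of O2 and C3 spans that ring from C8 to C5, with O2 attached to C8 and the carbonyl carbon C3 attached to C5. C5 is quaternary and also carries the ester group. The trifluoromethyl group stands on the ring carbon next to C8, and a methylene group links that carbon to C5. C5-C3 and C8-O2 break, O2-C3 rises to a double bond, and carbon dioxide leaves. In the ring, C5-C1 rises to a double bond, C6-C8 rises to a double bond, and C1-C6 drops to a single bond. The product is a conjugated diene with the ester group on C5.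

The forecaster reasoned that the ester group would conjugate with the new double bond at C5. It thought this should make the cleavage of C5-C3 somewhat easier. The forecaster expected the step to demand heating all the same, with the ester group taking only a little off the climb. The forecaster judged the carbon-oxygen bond to be the weaker and more polar of the two. It expected C8-O2 to be stretched further than C5-C3 at the saddle point. It pictured both bonds as partly broken there and expected a transition state central on the path.

Now for the calculation, beginning with the saddle point itself. The optimised structure has a single imaginary frequency of 561i cm-1. Both breaking bonds take part in that motion. C5-C3 makes up 68% of the stretching of the two breaking bonds in the imaginary mode, and C8-O2 makes up 32% of the stretching of the two breaking bonds in the imaginary mode.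

Two lengths tell how stretched the bonds are. Start with the carbon-carbon bond, where the calculation has C5-C3 measuring 1.54 Å at the reactant end of the path and C5-C3 measuring 1.84 Å at the transition state. The forecast of 2.15 Å for C5-C3 came out 0.31 Å too long.

The carbon-oxygen bond comes next, with C8-O2 measuring 1.45 Å at the reactant end of the path and C8-O2 measuring 2.11 Å at the transition state. For this bond, the forecast of 2.25 Å for C8-O2 came out 0.14 Å too long, which counts as a hit.

Lengths are one measure of how far a bond has gone, and bond orders are another. Bond orders are Wiberg bond orders in the IAO basis and charges are IAO charges, at B3LYP-D3(BJ)/def2-SVP. The two breaking bonds show C5-C3 with a bond order of 0.54 at the transition state and C8-O2 with a bond order of 0.30. In the ring, the same structure has C5-C1 with a bond order of 1.24, C6-C8 with a bond order of 1.42 and C1-C6 with a bond order of 1.47. The departing unit has O2-C3 with a bond order of 1.51. C5-C3 has covered 41% of the way to its product bond order, and C8-O2 has covered 67% of the way to its product bond order. On average the two breaking bonds stand at 54% of their change in bond order. The blind forecast that the transition state would be central holds: the saddle point is central. C8-O2 is further along than C5-C3 at the transition state, and the path has a single stage.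

Now the two atoms of the bridge. The oxygen has O2 with a charge of -0.33 e at the reactant end of the path and O2 with a charge of -0.42 e at the transition state. Its neighbour in the bridge has C3 with a charge of 0.51 e at the reactant end of the path and C3 with a charge of 0.53 e at the transition state.

That leaves the energy of the step. Barriers are counted from the minimum at the reactant end of the path; unless something else is named they are given in free energy (harmonic, 1 atm), in the gas phase, at ωB97M-V/def2-TZVP//B3LYP-D3(BJ)/def2-SVP. The step as a whole carries a reaction energy of -18.2 kcal/mol in free energy (harmonic, 1 atm) between the minima at the two ends of the path at ωB97M-V/def2-TZVP//B3LYP-D3(BJ)/def2-SVP in the gas phase. The climb to the saddle point is the last question. On the geometries optimised at B3LYP-D3(BJ)/def2-SVP, the saddle point's and those of the minima on both sides, the barrier in free energy (harmonic, 1 atm) above the minimum at the reactant end of the path in the gas phase comes to 26.8 kcal/mol at B3LYP-D3(BJ)/def2-SVP, 33.8 kcal/mol at M06-2X/def2-TZVP, 30.3 kcal/mol at PBE0-D3(BJ)/def2-TZVP, 31.8 kcal/mol at ωB97X-D/def2-TZVP and 33.5 kcal/mol at ωB97M-V/def2-TZVP. The blind forecast of 32.0 kcal/mol for the barrier in free energy (harmonic, 1 atm) above the minimum at the reactant end of the path at ωB97M-V/def2-TZVP//B3LYP-D3(BJ)/def2-SVP in the gas phase came out 1.5 kcal/mol too low, which counts as a hit.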